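`CC(=O)[N-:4][N+:8](C)=[CH2:9].Fc1cc(F)cc([C:1]#[CH:3])c1`

To get from left to right on this drawing, two bonds have to be made: C9-C1 and N4-C3. Nothing has to be cut outright, but C9-N8 drops to a single bond, and C1-C3 goes from a triple bond to a double bond. The reaction as drawn runs `CC(=O)[N-:4][N+:8](C)=[CH2:9].Fc1cc(F)cc([C:1]#[CH:3])c1>>CC(=O)[N:4]1[N:8](C)[CH2:9][C:1](c2cc(F)cc(F)c2)=[CH:3]1`.

On the left stand two separate molecules. One is a small open chain: N4 carries the acetyl group and a formal negative charge. Next to it, N8 carries a methyl group and a formal positive charge, and N8 is double-bonded to C9, a methylene end. The other molecule is the alkyne: C1 holds the benzene ring with its two fluorines, and C3 holds the terminal hydrogen. Each new bond joins an end of the chain to an end of the alkyne. C9 meets the carbon that holds the ring, and N4 meets the terminal carbon. On the right both formal charges are gone, and the two nitrogens are still bonded to each other. The ring on the right has five members.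

As drawn, from left to right, this step is a 1,3-dipolar cycloaddition of an azomethine imine to an alkyne.

Three things are open for anyone planning this reaction: where the top of the path lies, how high it is, and how the two new bonds share the work. For the figures that come, unless something else is named, an energy here is an electronic energy at B3LYP-D3(BJ)/def2-SVP in the gas phase and a barrier is counted from the complex of the two partners. Charges are IAO charges and bond orders are Wiberg bond orders in the IAO basis.

Where does the transition state lie? 36% of the stretch of the path in which the bonds change lies before the transition state. The atoms to look at there are C9 and C1, and N4 and C3. At 36% of the stretch of the path in which the bonds change, the electronic energy at B3LYP-D3(BJ)/def2-SVP in the gas phase is 9.1 kcal/mol above the complex of the two partners, with C9-C1 at 2.39 Å (bond order 0.23), N4-C3 at 2.14 Å (0.32).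

How high is the climb to that top? The climb comes out as a barrier of 9.1 kcal/mol at B3LYP-D3(BJ)/def2-SVP in the gas phase, in electronic energy, above the complex of the two partners. A second figure for the same climb is a barrier of 12.7 kcal/mol at ωB97M-V/def2-TZVP//B3LYP-D3(BJ)/def2-SVP in the gas phase, in electronic energy, above the complex of the two partners.

How far have the two forming bonds come at the transition state? The two forming bonds have made 25% of their change in bond order at the transition state, on average: by that measure (under 40% early, over 60% late) it is early; where it lies on the way, in per cent of the stretch, is another measure.

Do N4-C3 and C9-C1 change together, or one after the other? Along the path N4-C3 and C9-C1 change together. Along the path the bonds change in one stage. Bond by bond, N4-C3 has made half of its change by 54% of the stretch of the path in which the bonds change, and C9-C1 has made half of its change by 55% of that stretch.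

Now turn to C9-C1 and N4-C3 at the close of the stretch. At 100% of the stretch of the path in which the bonds change, the electronic energy at B3LYP-D3(BJ)/def2-SVP in the gas phase is 44.0 kcal/mol below the complex of the two partners, with C9-C1 at 1.54 Å (bond order 0.96), N4-C3 at 1.45 Å (1.06).

The path goes on beyond the point at 100% of that stretch: the energy there is still 18.7 kcal/mol above the minimum at the product end of the path. The calculation gives a reaction energy of -62.7 kcal/mol at B3LYP-D3(BJ)/def2-SVP in the gas phase, in electronic energy, between the minima at the two ends of the path.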